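Let us start with what stands on the board. One partner is the azide `CC[N:7]=[N+:9]=[N-:2]`: N7 carries the ethyl group, N9 sits in the middle with a formal positive charge, and N2 is the free end with a formal negative charge. The other partner is the alkyne `COB(OC)[C:1]#[CH:3]`: C1 carries the boron atom with its two methoxy groups, and C3 carries only a hydrogen. In the product `CC[n:7]1[n:9][n:2][c:1](B(OC)OC)[cH:3]1` we see two new bonds, N7-C3 and N2-C1, so a ring of five atoms closes, with the boron group next to N2.

What would one say about the energies from these drawings alone? The forecaster reasoned that an azide adding to an alkyne without a catalyst should be slow. It thought that the straight azide would have to bend on the way to the saddle point, and that this bending would cost energy. The forecaster judged that the empty orbital on boron could draw on the alkyne, but that the two methoxy groups would damp this pull. It expected the barrier to be the usual one for an alkyl azide with a terminal alkyne, and it reasoned that the boron group would take something off it. For the reaction energy the forecaster argued that two pi bonds would be traded for two sigma bonds in a stabilised ring, so that a great release of energy should result.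

Now we need numbers, and with them a convention: unless something else is named, an energy here is an electronic energy at ωB97M-V/def2-TZVP on geometries from B3LYP-D3(BJ)/def2-SVP in the gas phase, and a barrier is counted from the complex of the two partners. For the climb to the saddle point the calculation gives a barrier of 20.5 kcal/mol in electronic energy above the complex of the two partners at ωB97M-V/def2-TZVP//B3LYP-D3(BJ)/def2-SVP in the gas phase. On the height of that climb, the blind forecast of 23.0 kcal/mol for the barrier in electronic energy above the complex of the two partners at ωB97M-V/def2-TZVP//B3LYP-D3(BJ)/def2-SVP in the gas phase was 2.5 kcal/mol too high. The blind forecast of -55.0 kcal/mol for the reaction energy in electronic energy between the minima at the two ends of the path at ωB97M-V/def2-TZVP//B3LYP-D3(BJ)/def2-SVP in the gas phase was 14.3 kcal/mol too high.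

That was one kind of energy for this saddle point, and we walk through the others. With the vibrations in their ground state, going from electronic energy to electronic energy with zero-point energy at B3LYP-D3(BJ)/def2-SVP in the gas phase moves the barrier, counted from the complex of the two partners, by 0.0 kcal/mol, which counts as about the same. Next in the row, going from electronic energy to enthalpy at B3LYP-D3(BJ)/def2-SVP in the gas phase moves the barrier, counted from the complex of the two partners, by 1.0 kcal/mol, which counts as about the same. The free energy of activation is the difference in free energy between the saddle point and the starting minimum, the quantity that enters the exponent of the rate expression. Here going from electronic energy to free energy (harmonic, 1 atm) at B3LYP-D3(BJ)/def2-SVP in the gas phase raises the barrier, counted from the complex of the two partners, by 1.8 kcal/mol. Treating the soft vibrations differently, going from electronic energy to free energy (low modes after Grimme, 1 atm) at B3LYP-D3(BJ)/def2-SVP in the gas phase raises the barrier, counted from the complex of the two partners, by 1.2 kcal/mol. With the standard state changed, we end at a barrier of 22.3 kcal/mol in free energy (harmonic, 1 M) above the complex of the two partners at ωB97M-V/def2-TZVP//B3LYP-D3(BJ)/def2-SVP in the gas phase.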